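Notes to self on the ring closure of `C[C:4](C)=[C:5](N)/[CH:9]=[CH:7]\N` to `C[C:4]1(C)[C:5](N)=[CH:9][CH:7]1N`.

Bonds to keep track of, by label. C4-C7 forms; this is the only new bond, and it joins the two ends of the four-carbon chain C4, C5, C9, C7. C5-C4 drops to a single bond. C5-C9 rises to a double bond. C9-C7 drops to a single bond. So the two double bonds of the open chain are traded for one double bond in the middle plus one new single bond, and the product is a ring of four carbons. The reacting atoms at the transition state are the same four, in a ring of four atoms.

Who carries what: C4 has the two methyl groups, C5 has an amino group, C9 has a hydrogen, and C7 has a hydrogen and the second amino group. In the product the two methyl groups end up on a ring carbon with four carbon neighbours or substituents, next to the carbon with the amino group on C7.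

Questions I want answered as I walk along the path. How long is C4-C7 at the start of the stretch where the bonds change, and what is the energy there? Where on that stretch does the transition state lie? How high is the top? Does the path run through in one go, or is there a stop on the way? How does C4-C7 look on the product side of the top?

Conventions, so I do not have to look them up again: bond orders are Wiberg bond orders in the IAO basis and charges are IAO charges. For the energies, the level is B3LYP-D3(BJ)/def2-SVP in the gas phase and the energies are given in electronic energy, unless something else is named; a barrier is counted from the minimum at the reactant end of the path.

Start at the reactant end and look at the gap between the two chain ends. The calculation gives that at 4% of the stretch of the path in which the bonds change the electronic energy at B3LYP-D3(BJ)/def2-SVP in the gas phase is 33.8 kcal/mol above the minimum at the reactant end of the path, with C4-C7 at 2.66 Å (bond order 0.10).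

Next thing to look for is the top itself. According to the calculation, the transition state lies at 47% of the stretch of the path in which the bonds change, and judged by how far the bond changes have come, the transition state is central. For the new bond on its own, the calculation gives that C4-C7 is half changed at 50% of the stretch of the path in which the bonds change.

Now the height. The climb comes out of the calculation as a barrier of 48.3 kcal/mol in electronic energy above the minimum at the reactant end of the path at B3LYP-D3(BJ)/def2-SVP in the gas phase. A single-point check on the same geometries gives a barrier of 51.5 kcal/mol in electronic energy above the minimum at the reactant end of the path at ωB97M-V/def2-TZVP//B3LYP-D3(BJ)/def2-SVP in the gas phase.

Is there any stop along the way? The calculation says that the path runs in one stage.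

Finally the product side of the top, again with an eye on the distance between C4 and C7 and on its bond order. There the calculation gives that at 74% of the stretch of the path in which the bonds change the electronic energy at B3LYP-D3(BJ)/def2-SVP in the gas phase is 40.7 kcal/mol above the minimum at the reactant end of the path, with C4-C7 at 2.02 Å (bond order 0.70).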